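The forecaster could see the drawn structures, the list of bonds that change, and the method and medium of the calculation. It could see no energy, no distance and no bond order. The starting material is `CCC[C@@H:3]([CH3:8])[Se@@:2](C)=[O:4]`, with a selenium atom that carries a methyl group, the oxygen O4 and the carbon C3. C3 in turn bears a propyl chain and the methyl carbon C8, and H8 sits on C8. On the product side stand `[CH2:8]=[CH:3]CCC` and `C[Se:2][OH:4]`. To get there, H8-O4 forms, H8-C8 breaks and C3-Se2 breaks, Se2-O4 drops to a single bond, and C8-C3 rises to a double bond.

The forecaster reasoned that the oxygen on selenium should be a willing base and that the bond from carbon to selenium should be weak. It thought that the cyclic arrangement of the reacting atoms would cost little to reach by rotation about the bond between C3 and C8. It argued that taking a hydrogen from a methyl group would be a little harder than taking one from a chain carbon, yet that the barrier should still be an easy one to cross. For the geometry, the forecaster pictured a selenium that would have moved clearly away from C3. It expected the hydrogen to be partly handed over to oxygen. The forecaster judged that bond making and bond breaking would each be partly done at the top, and that the transition state should therefore be central.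

Now the calculated structure. The saddle point has a single imaginary frequency of 995i cm-1, and the path has a single stage. The hydrogen comes first. In the starting material the optimised geometry shows an H8-C8 distance of 1.10 Å at the reactant end of the path. At the top of the path the calculation finds an H8-C8 distance of 1.31 Å at the transition state and an H8-O4 distance of 1.32 Å. On that oxygen contact, the forecast of 1.28 Å for H8-O4 was 0.04 Å too short, which counts as a hit. As for the way the hydrogen travels, along the path H8-C8 and H8-O4 change together.

The selenium side is next. The path starts from a C3-Se2 distance of 2.02 Å at the reactant end of the path, and the saddle point has a C3-Se2 distance of 2.52 Å at the transition state. The forecast of 2.45 Å for C3-Se2 was 0.07 Å too short, which counts as a hit. The four atoms from H8 round to Se2 show an angle H8-C8-C3-Se2 of -7° at the transition state.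

How far have the bonds come? A word on definitions: bond orders are Wiberg bond orders in the IAO basis and charges are IAO charges, at B3LYP-D3(BJ)/def2-SVP. In the computed structure H8-O4 has made 45% of its change in bond order at the transition state, and H8-C8 has made 47% of its change in bond order. For the bond to selenium, C3-Se2 has made 48% of its change in bond order. The future double bond shows a C8-C3 bond order of 1.33. Where the saddle point lies along the way is then quickly told: the blind forecast that the transition state would be central holds: the transition state is central.

The charges tell where the electrons go. Selenium carries 1.06 e on Se2 at the reactant end of the path and 0.68 e on Se2 at the transition state. Oxygen carries -0.88 e on O4 at the reactant end of the path and -0.72 e on O4 at the transition state.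

That leaves the energies. For these, energies are given in enthalpy at ωB97M-V/def2-TZVP//B3LYP-D3(BJ)/def2-SVP in the gas phase, unless something else is named, and a barrier is counted from the reactant at its lowest located minimum. Across the whole step the calculation gives a 1.3 kcal/mol reaction energy in enthalpy between the separate, relaxed molecules of the two sides at ωB97M-V/def2-TZVP//B3LYP-D3(BJ)/def2-SVP in the gas phase. The climb to the saddle point comes out as a barrier of 21.5 kcal/mol in enthalpy above the reactant at its lowest located minimum at ωB97M-V/def2-TZVP//B3LYP-D3(BJ)/def2-SVP in the gas phase. For this height, the blind forecast of 20.0 kcal/mol for the barrier in enthalpy above the reactant at its lowest located minimum at ωB97M-V/def2-TZVP//B3LYP-D3(BJ)/def2-SVP in the gas phase was 1.5 kcal/mol too low, which counts as a hit.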